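Which bonds have to be made, and which broken, in `C=CC[N:6]=[N+:2]=[N-:8].FC(F)(F)OC[C:4]#[CH:3]>>C=CC[n:6]1[n:2][n:8][cH:3][c:4]1COC(F)(F)F`? Two have to be made. N6-C4 joins the azide nitrogen that carries the unsaturated three-carbon chain to the alkyne carbon that carries the methylene group, with its oxygen and trifluoromethyl group. N8-C3 joins the terminal azide nitrogen to the alkyne carbon that bears hydrogen. As drawn, no bond breaks outright: N2-N8 and C4-C3 both remain, now inside a five-membered ring of N6, N2, N8, C3 and C4. The carbon-carbon double bond of the chain stays as drawn.

The step drawn here, read from left to right, is a 1,3-dipolar cycloaddition of an azide to an alkyne.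

The saddle point of this step and the minima on both sides were optimised at B3LYP-D3(BJ)/def2-SVP, and every other level named below is a single point on those structures. What has to be known? How high is the barrier at the level of the optimisation? What becomes of that number when the saddle point stays and the level changes? And what becomes of the reaction energy?

Energies are given in electronic energy at B3LYP-D3(BJ)/def2-SVP in the gas phase, unless something else is named, and a barrier is counted from the separated molecules. For the saddle point, the calculation finds a 9.2 kcal/mol barrier above the separated molecules, in electronic energy at B3LYP-D3(BJ)/def2-SVP in the gas phase. The reaction itself comes out with a -79.4 kcal/mol reaction energy between the separate, relaxed molecules of the two sides, in electronic energy at B3LYP-D3(BJ)/def2-SVP in the gas phase.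

How much of that barrier belongs to the dispersion term? At B3LYP-D3(BJ)/def2-SVP, in electronic energy, the D3(BJ) dispersion term lowers the barrier, counted from the separated molecules, by 8.2 kcal/mol. Stripped of that term, the level is B3LYP/def2-SVP. There the saddle point stands at a 17.4 kcal/mol barrier above the separated molecules, in electronic energy at B3LYP/def2-SVP//B3LYP-D3(BJ)/def2-SVP in the gas phase. The two sides of the reaction are then separated by a -72.5 kcal/mol reaction energy between the separate, relaxed molecules of the two sides, in electronic energy at B3LYP/def2-SVP//B3LYP-D3(BJ)/def2-SVP in the gas phase.

Now the basis set has to be questioned: what does B3LYP/6-31G(d) say of the same saddle point? The computed answer is a 16.9 kcal/mol barrier above the separated molecules, in electronic energy at B3LYP/6-31G(d)//B3LYP-D3(BJ)/def2-SVP in the gas phase. For the reaction, the same calculation has a -73.8 kcal/mol reaction energy between the separate, relaxed molecules of the two sides, in electronic energy at B3LYP/6-31G(d)//B3LYP-D3(BJ)/def2-SVP in the gas phase. Set against the level of the optimisation, from B3LYP-D3(BJ)/def2-SVP to B3LYP/6-31G(d)//B3LYP-D3(BJ)/def2-SVP the barrier, counted from the separated molecules, rises by 7.7 kcal/mol; both barriers are in electronic energy in the gas phase.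

What of a different functional, with the dispersion term in place? That question goes to PBE0-D3(BJ)/def2-SVP. Its result for the saddle point is a 9.0 kcal/mol barrier above the separated molecules, in electronic energy at PBE0-D3(BJ)/def2-SVP//B3LYP-D3(BJ)/def2-SVP in the gas phase. The reaction stands at a -88.5 kcal/mol reaction energy between the separate, relaxed molecules of the two sides, in electronic energy at PBE0-D3(BJ)/def2-SVP//B3LYP-D3(BJ)/def2-SVP in the gas phase. From B3LYP-D3(BJ)/def2-SVP to PBE0-D3(BJ)/def2-SVP//B3LYP-D3(BJ)/def2-SVP the barrier, counted from the separated molecules, moves by 0.2 kcal/mol, which counts as about the same; both barriers are in electronic energy in the gas phase.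

What of a change in functional and in basis set at once? The saddle point receives an 18.3 kcal/mol barrier above the separated molecules, in electronic energy at M06-2X/def2-TZVP//B3LYP-D3(BJ)/def2-SVP in the gas phase. The reaction receives a -74.9 kcal/mol reaction energy between the separate, relaxed molecules of the two sides, in electronic energy at M06-2X/def2-TZVP//B3LYP-D3(BJ)/def2-SVP in the gas phase. From B3LYP-D3(BJ)/def2-SVP to M06-2X/def2-TZVP//B3LYP-D3(BJ)/def2-SVP the barrier, counted from the separated molecules, rises by 9.1 kcal/mol; both barriers are in electronic energy in the gas phase.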